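At the reactant end of the path stand two partners, and the whole change can be written in one line: `C[C:9](C)=[S+:8][O-:2].COC(=O)[C:3](SC)=[CH2:5]>>COC(=O)[C@@:3]1(SC)[O:2][S:8][C:9](C)(C)[CH2:5]1`. One molecule, `C[C:9](C)=[S+:8][O-:2]`, has a sulfur atom, S8, with a formal positive charge. S8 is double-bonded to C9 and singly bonded to O2, which has a formal negative charge, and C9 also bears two methyl groups. The other molecule, `[CH2:5]=[C:3](SC)C(=O)OC`, is an alkene: C5 is a methylene end, and C3 bears a methylthio group and a methyl ester group. The step drawn here, read from left to right, is a 1,3-dipolar cycloaddition of a sulfine (a thiocarbonyl oxide) to an alkene.

What must change can be read from the drawn product, `COC(=O)[C@:3]1(SC)[CH2:5][C:9](C)(C)[S:8][O:2]1`. Its ring holds five atoms: C3, O2, S8, C9 and C5. Two bonds form to close that ring, C9-C5 and O2-C3. Each of them joins one end of the alkene to one end of the other molecule: C5 goes to C9, and C3 goes to O2. C9-S8 drops to a single bond, and C5-C3 drops to a single bond. In the ring, S8 stands between C9 and O2. C3 now carries O2, the methylthio group and the ester group, and C9 keeps its two methyl groups. Three things are open. Where on the path does the transition state lie? How high is it? And do the two new bonds change together or one after the other?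

The path itself comes next. The level is B3LYP-D3(BJ)/def2-SVP in the gas phase and the energies are given in electronic energy, unless something else is named; a barrier is counted from the complex of the two partners. The bond orders are of Wiberg's kind, in the IAO basis and the charges are IAO charges.

Where does the transition state lie? The transition state lies at 30% of the stretch of the path in which the bonds change. Judged by how far the bond changes have come, the transition state is early. In the optimised transition state the reacting atoms form a ring of five atoms, and its shape is endo, with the ester carbonyl group s-cis to the reacting C5-C3 double bond. The atoms to look at there are C9 and C5 on one side, O2 and C3 on the other. At 30% of the stretch of the path in which the bonds change the electronic energy at B3LYP-D3(BJ)/def2-SVP in the gas phase is 12.9 kcal/mol above the complex of the two partners, with C9-C5 at 2.06 Å (bond order 0.47), O2-C3 at 2.60 Å (0.14). Which of the two new bonds has come further at this point? At the transition state, O2-C3 is less advanced than C9-C5.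

How high is that saddle point? The climb to it comes out as a 12.9 kcal/mol barrier in electronic energy above the complex of the two partners at B3LYP-D3(BJ)/def2-SVP in the gas phase. Beside it stands a 21.0 kcal/mol barrier in electronic energy above the complex of the two partners at ωB97M-V/def2-TZVP//B3LYP-D3(BJ)/def2-SVP in the gas phase.

Do the two new bonds change together or one after the other? Along the path O2-C3 lags behind C9-C5. Each new bond has its own mark on the path: C9-C5 is half changed at 31% of the stretch of the path in which the bonds change, and O2-C3 is half changed at 74% of that stretch. And how many stages does the path have? The path runs in one stage.

Further along the path there is one more place to look. The pair of interest now is O2 and C3, with C9 and C5 beside them. At 76% of the stretch of the path in which the bonds change the electronic energy at B3LYP-D3(BJ)/def2-SVP in the gas phase is 1.0 kcal/mol below the complex of the two partners, with C9-C5 at 1.59 Å (bond order 0.92), O2-C3 at 1.98 Å (0.51). At 76% of that stretch the path is not yet at its end: the energy there lies 25.1 kcal/mol above the minimum at the product end of the path. The calculation gives a reaction energy in electronic energy between the minima at the two ends of the path at B3LYP-D3(BJ)/def2-SVP in the gas phase that comes to -26.1 kcal/mol.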